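`CO[B:4](OC)[CH2:7][C:2](C1CCCC1)=[O:6]`

In the reactant, B4 carries two methoxy groups and the methylene carbon C7, and C7 is joined to the carbonyl carbon C2, which also bears a cyclopentyl ring and the carbonyl oxygen O6. The step as drawn is `CO[B:4](OC)[CH2:7][C:2](C1CCCC1)=[O:6]>>CO[B:4](OC)[O:6][C:2](C1CCCC1)=[CH2:7]`. The step drawn here, read from left to right, is a 1,3-shift of boron from carbon to oxygen in an alpha-boryl ketone.

Reading the two sides against each other, B4-O6 forms and B4-C7 breaks. In the same step C7-C2 gains double-bond character and C2-O6 drops to a single bond. C2 keeps its three neighbours, and in the drawn product B4 is bonded to three oxygen atoms.

The forecaster reasoned that the empty p orbital on boron would be the engine of the shift. It pictured the lone pair of O6 reaching toward B4 as the B4-C7 bond was pulled into the developing carbon-carbon pi bond. The forecaster argued that the electron deficiency of boron would make the oxygen approach the leading event. It expected B4-O6 to form before B4-C7 broke. The forecaster expected the two motions to overlap in one concerted passage through a single saddle. It reasoned that the two methoxy groups would donate into the boron p orbital and blunt its Lewis acidity. It expected this to raise the barrier, and it thought the rehybridization at C7 would also cost energy. The forecaster expected the strong boron-oxygen bond of the product to pull the saddle toward the reactant side, but it reasoned that the extensive bond reorganization would keep the saddle near the middle.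

In what follows, barriers are counted from the minimum at the reactant end of the path; unless something else is named they are given in electronic energy, in the gas phase, at B3LYP-D3(BJ)/def2-SVP, and bond orders are Wiberg bond orders in the IAO basis.

The bonds to watch on the climb are the two at B4. For B4-O6 and B4-C7, at 25% of the stretch of the path in which the bonds change the electronic energy at B3LYP-D3(BJ)/def2-SVP in the gas phase is 22.3 kcal/mol above the minimum at the reactant end of the path, with B4-O6 at 1.79 Å (bond order 0.40), B4-C7 at 1.69 Å (0.78).

Where does the transition state lie? The transition state comes at 40% of the stretch of the path in which the bonds change. On its position, the blind forecast that the transition state would be central holds: the two forming and breaking bonds have made 53% of their change in bond order at the transition state, on average: by that measure (under 40% early, over 60% late) it is central; where it lies on the way, in per cent of the stretch, is another measure.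

How high is the saddle? The climb comes out as a 25.5 kcal/mol barrier in electronic energy above the minimum at the reactant end of the path at ωB97M-V/def2-TZVP//B3LYP-D3(BJ)/def2-SVP in the gas phase. The path's own figure is a 27.8 kcal/mol barrier in electronic energy above the minimum at the reactant end of the path at B3LYP-D3(BJ)/def2-SVP in the gas phase. The blind forecast of 22.0 kcal/mol for the barrier in electronic energy above the minimum at the reactant end of the path at B3LYP-D3(BJ)/def2-SVP in the gas phase was 5.8 kcal/mol too low.

Do the two bonds at B4 change together or one after the other? B4-O6 reaches half of its change at 33% of the stretch of the path in which the bonds change, and B4-C7 reaches half of its change at 41% of that stretch. The blind forecast that B4-O6 would change before B4-C7 along the path has the numbers leaning for it: they put B4-O6 ahead, though not by enough on every measure for a firm call. As to the shape of the path, the forecast that the path would run in one stage holds: along the path the bonds change in one stage.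

Past the saddle, the same two bonds at B4 remain the ones to read. Then at 76% of the stretch of the path in which the bonds change the electronic energy at B3LYP-D3(BJ)/def2-SVP in the gas phase is 7.8 kcal/mol above the minimum at the reactant end of the path, with B4-O6 at 1.40 Å (bond order 0.95), B4-C7 at 2.53 Å (0.04).

At 76% of that stretch the path is not yet at its end: the energy there lies 17.6 kcal/mol above the minimum at the product end of the path. The calculation gives a reaction energy in electronic energy between the minima at the two ends of the path at B3LYP-D3(BJ)/def2-SVP in the gas phase that comes to -9.8 kcal/mol.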